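In `CO[C:6]([O:9][CH2:4][C:8](C1CCCC1)=[CH2:3])=[S:1]>>CO[C:6](=[O:9])[S:1][CH2:3][C:8](C1CCCC1)=[CH2:4]`, the bond to be made is S1-C3 and the bond to be broken is O9-C4. As drawn, from left to right, this step is a [3,3] rearrangement of an O-allylic thiono compound to the S-allylic thiolo compound, drawn as one step. In the reactant `[CH2:3]=[C:8]([CH2:4][O:9][C:6](=[S:1])OC)C1CCCC1`, C6 carries a methoxy group, the doubly bonded sulfur S1 and the singly bonded oxygen O9. O9 links C6 to the methylene carbon C4, which is joined to C8. C8 bears a cyclopentyl group, a five-membered carbon ring attached through one of its carbons, and a double bond to the terminal methylene carbon C3. These atoms make up a chain of six, S1, C6, O9, C4, C8 and C3, with S1 and C3 at its ends and O9-C4 at its middle. In the product `[CH2:4]=[C:8]([CH2:3][S:1][C:6](=[O:9])OC)C1CCCC1`, O9 is the doubly bonded oxygen on C6, and S1 is singly bonded to both C6 and the methylene carbon C3, while C4 is the terminal methylene carbon. C6-O9 rises to a double bond and S1-C6 drops to a single bond. C4-C8 likewise rises to a double bond and C8-C3 drops to a single bond. As its zero a barrier has the reactant at its lowest located minimum; the level is B3LYP-D3(BJ)/def2-SVP throughout, and the kind of energy is electronic; no structure was relaxed in a solvent model: each such model acts on the gas-phase geometries as they are. For this step a barrier of 25.9 kcal/mol in the gas phase stands beside one of 24.8 kcal/mol in a conductor-like polarizable continuum model of toluene: a change of -1.1 kcal/mol. Among the steps counted for the class, 367 in all, the shift of the barrier has -0.9 kcal/mol as its median and -1.3 kcal/mol to -0.3 kcal/mol as the span of eight in ten; this step is one of the counted; it lies within that span. Should a further step of the class come up, the barrier in the conductor-like model of toluene is estimated as the one in the gas phase less 0.9 kcal/mol; the margin that goes with the estimate is 0.6 kcal/mol, the farthest that the span runs from its median; no error of a continuum model is in that margin, only the spread of the shift; the margin of this class is larger than half of its median shift (0.6 kcal/mol against 0.9 kcal/mol): in eight of ten counted steps the barrier shifts the same way, by -1.3 kcal/mol at one end and -0.3 kcal/mol at the other. This step's barrier by the rule is 25.9 kcal/mol less 0.9 kcal/mol, which is 25.0 kcal/mol; the calculation in the conductor-like model of toluene gives 24.8 kcal/mol; the two lie 0.2 kcal/mol apart, inside the margin; had nothing been taken off, 1.1 kcal/mol would lie between the two.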